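Start with what the forecaster could see: the structures, the bonds that change, the level, the medium and what was asked. What could it not see? Any number from the calculation. You have the same view of the structures now: `n1c(n(N)c(=O)c2c1ccs2)S[CH:4][c:7]1ccccc1.C([CH:5]=[CH2:8])(=O)OC>>Nn1c(c2sccc2nc1S[C@H:4]([CH2:8][CH:5]C(=O)OC)[c:7]1ccccc1)=O`.

The drawing shows an addition of a carbon radical to an alkene that carries an acceptor group.

What can you read off the drawing? In the substrate, C4 carries one hydrogen, a sulfur atom that links it to the fused ring system, and C7 of the phenyl ring. In the methyl acrylate, C5 carries the ester group and C8 is the methylene end. C4-C8 forms, and in the product the unpaired electron is drawn on C5.

How high should the barrier be? The forecaster reasoned that the phenyl ring and the sulfur lone pairs would strongly stabilize the radical at C4. It expected much of that stabilization to be given up at the transition state. The forecaster judged that only the ester group would stabilize the new radical at C5, and it expected a moderate exothermicity. The forecaster thought that the sulfur should make C4 somewhat nucleophilic, and it expected a small polar stabilization of the transition state. It also pictured the large heterocycle binding to the acrylate, and it expected some of that binding to be lost at the saddle point. The forecaster reasoned upward from simple benzyl radicals adding to acrylates, and it judged that the sulfur stabilization and the lost binding would add to the barrier.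

And how long should the forming bond be? The forecaster reasoned that a stabilized radical and a moderate exothermicity would make the transition state somewhat less early than for reactive alkyl radicals.

Now you can turn to the calculation. Gas-phase electronic energy is meant, measured from the complex of the two partners.

Both geometries and energies stem from OrbMol v2 (a neural network potential).

How high is the step? The calculation returns a barrier of 12.3 kcal/mol. The blind guess of 13.0 kcal/mol for the barrier ended up 0.7 kcal/mol too high. One arrangement and conformer of the partners was followed, and a lower one is not ruled out.

And the energy of the step as a whole? Here you get a -9.2 kcal/mol reaction energy between the two end minima.

Now the bonds. Begin with the alkene bond C8-C5, which drops to a single bond in the product. The optimised structures have a C8-C5 distance of 1.33 Å at the reactant end, C8-C5 measuring 1.37 Å at the transition state and C8-C5 measuring 1.48 Å at the product end of the path. Another bond to look at is C4-C7, beside the ring. Here you see C4-C7 measuring 1.42 Å at the start of the path, C4-C7 measuring 1.46 Å at the saddle and C4-C7 measuring 1.51 Å in the path's last minimum.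

What about the new bond itself? The computed structures show a C4-C8 length of 1.55 Å at the path's end and C4-C8 measuring 2.15 Å in the transition state. The guess of 2.25 Å for C4-C8 was 0.10 Å too long. The potential was fitted to ωB97M-V/def2-TZVPD.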